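What did the forecaster have in hand? Two drawn molecules, the list of bonds that change, and the question asked; no geometry and no energy. The reaction is `[CH:2]#[N+:3][O-:6].C[C:9](C)=[CH2:7]>>C[C:9]1(C)[O:6][N:3]=[CH:2][CH2:7]1`, and partner A is `[CH:2]#[N+:3][O-:6]`, which bears C2, N3 and O6, and partner B is `[CH2:7]=[C:9](C)C`, which bears C7 and C9. As drawn, C2-C7 forms and O6-C9 forms, so a ring of five atoms closes, with both methyl groups on C9 and two hydrogens on C7.

How did the reasoning run from there? The forecaster reasoned that C2 was the more reactive end of its molecule, and it reasoned that C7 was the open end of the alkene. It expected the carbon-carbon contact to be the shorter of the two at the saddle point. The carbon-oxygen contact was expected to be the longer one, since the forecaster thought the oxygen end less reactive and the carbon with two methyl groups harder to reach. For the height of the climb, the forecaster assumed an electronic barrier typical of this kind of ring closure, and it expected the methyl groups to make the alkene a somewhat readier partner. It reasoned that bringing two molecules into one would add a further cost in free energy. The forecaster thought the reaction strongly exergonic and pictured both new contacts still long, so it concluded that the saddle point should come early.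

What has to be known before anything else? Where the atoms stand at the saddle point. In the optimised structure one finds C2-C7 measuring 2.21 Å at the transition state; the forecast of 2.20 Å for C2-C7 was 0.01 Å too short, which counts as a hit. The same bond ends as C2-C7 measuring 1.50 Å at the product end of the path. The second contact appears as O6-C9 measuring 2.48 Å at the transition state, and here the forecast of 2.50 Å for O6-C9 was 0.02 Å too long, which counts as a hit. Its end value is O6-C9 measuring 1.47 Å at the product end of the path.

Lengths alone do not tell how much bonding there is. A definition is needed: by bond order is meant the Wiberg bond order in the IAO basis, by charge the IAO charge, at B3LYP-D3(BJ)/def2-SVP. With that settled, C2-C7 has made 30% of its change in bond order at the transition state, and O6-C9 has made 19% of its change in bond order. Taking both, on average the two forming bonds stand at 24% of their change in bond order. The bonds already present in the partners stand at a C2-N3 bond order of 2.16 and a C7-C9 bond order of 1.63. On the position of the saddle point along the path, the blind forecast that the transition state would be early holds: the saddle point is early.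

How high is the climb, and what is it made of? The convention comes now: what follows is free energy (low modes after Grimme, 1 M) at ωB97M-V/def2-TZVP on geometries from B3LYP-D3(BJ)/def2-SVP in the gas phase wherever nothing else is named, with each barrier counted from the separated molecules. What does bending each partner cost? The answer is that the electronic distortion energy of partner A at B3LYP-D3(BJ)/def2-SVP in the gas phase, 17.3 kcal/mol, is larger than that of partner B, 4.4 kcal/mol. Against this stands an electronic interaction energy of -12.0 kcal/mol between the two distorted partners at the transition state at B3LYP-D3(BJ)/def2-SVP in the gas phase. The electronic result is a barrier of 9.6 kcal/mol in electronic energy above the separated molecules at B3LYP-D3(BJ)/def2-SVP in the gas phase. Where does the path end? The ring closure shows a -36.6 kcal/mol reaction energy in free energy (low modes after Grimme, 1 M) between the separate, relaxed molecules of the two sides at ωB97M-V/def2-TZVP//B3LYP-D3(BJ)/def2-SVP in the gas phase. Does the functional matter? With the saddle point and the minima on both sides kept as optimised at B3LYP-D3(BJ)/def2-SVP, the barrier in free energy (low modes after Grimme, 1 M) above the separated molecules in the gas phase comes to 19.3 kcal/mol at B3LYP-D3(BJ)/def2-SVP, 22.7 kcal/mol at B3LYP/6-31G(d), 22.6 kcal/mol at M06-2X/6-31G(d), 23.1 kcal/mol at ωB97X-D/def2-SVP and 24.0 kcal/mol at ωB97M-V/def2-TZVP. Set against the final entry of that series, the blind forecast of 17.0 kcal/mol for the barrier in free energy (low modes after Grimme, 1 M) above the separated molecules at ωB97M-V/def2-TZVP//B3LYP-D3(BJ)/def2-SVP in the gas phase was 7.0 kcal/mol too low.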